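`O=[C:9]=[CH:5]/[CH:1]=[CH:7]\[CH:4]=[CH:3]\c1ccoc1`

C9-C3 is the bond to make in `O=[C:9]=[CH:5]/[CH:1]=[CH:7]\[CH:4]=[CH:3]\c1ccoc1>>O=[C:9]1[CH:5]=[CH:1][CH:7]=[CH:4][C@H:3]1c1ccoc1`, and no link between two atoms has to be cut outright. The step drawn here, read from left to right, is a six-electron ring closure of a dienylketene to a cyclohexa-2,4-dienone. On the left stands an open chain: C9 is the ketene carbon, double-bonded to its oxygen and to C5, and it carries no hydrogen. The chain continues from C5 through C1, C7 and C4 to C3, with double bonds at C1-C7 and C4-C3, and the drawing has C5 and C4 cis across C1-C7. C3, at the other end of the chain, carries one hydrogen and a furan ring, attached through a ring carbon that has no bond to the ring oxygen. On the right stands a six-membered carbocycle made of C9, C5, C1, C7, C4 and C3, with C9 now a ketone carbon. C9-C5 drops to a single bond, C1-C7 drops to a single bond and C4-C3 drops to a single bond. C5-C1 rises to a double bond and C7-C4 rises to a double bond. C3 is now a ring carbon with four different partners, namely C9, C4, hydrogen and the furan ring, and the product is drawn as one mirror form. The energies are electronic, in the gas phase; each reaction energy is taken between the reactant and the product, each at its lowest located minimum; one set of geometries, optimised at B3LYP-D3(BJ)/def2-SVP, serves both levels. At M06-2X/def2-TZVP this step's reaction energy is -17.2 kcal/mol; at ωB97M-V/def2-TZVP it is -20.7 kcal/mol: the reaction energy shifts by -3.5 kcal/mol. In this class, with 127 steps counted, the same change of level shifts the reaction energy by -2.3 kcal/mol in the median, by -3.1 kcal/mol to -1.8 kcal/mol in eight of ten; this step, one of those counted, lies under that span. For a further step in this class, take 2.3 kcal/mol off the value at M06-2X/def2-TZVP, and the result estimates that step's reaction energy at ωB97M-V/def2-TZVP, usually to within 0.8 kcal/mol (how far that span reaches from its median); the margin tells how well the one level can stand in for the other in this class, not how accurate either is. Worked on this step, -17.2 kcal/mol less 2.3 kcal/mol makes -19.5 kcal/mol; the value computed at ωB97M-V/def2-TZVP is -20.7 kcal/mol; the difference, 1.2 kcal/mol, is outside the margin.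

How often such an estimate holds was counted on some computed cases of the class; for further cases it may hold less often.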